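A: Take this step: `C(CC[N:1]1[C@H](c2ccccn2)[C@@H](C(OC)=O)C(=O)[C@@H]([C@H]1c1ccccn1)C(OC)=O)[CH2:9][Br:5]>>n1c([C@H]2[N+:1]3(CCC[CH2:9]3)[C@H](c3ccccn3)[C@@H](C(=O)OC)C(=O)[C@@H]2C(OC)=O)cccc1.[Br-:5]`. The forecaster reasoned that this neutral reactant would have to separate charge into a cation and a bromide ion in the gas phase. It expected that cost to be the main reason for the barrier.

B: What is the step, as drawn?

A: In kind, the step is a displacement of bromide by an amine of the same chain, which closes a ring.

B: Which atoms take part?

A: N1 is a ring nitrogen that bears a four-carbon chain. C9 stands at the far terminus of that chain and carries Br5. N1-C9 forms and C9-Br5 breaks.

B: How did the forecaster rate the nitrogen?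

A: The forecaster reasoned that N1 would be a poor nucleophile. It thought the two flanking carbons with their pyridyl rings would get in its way. It expected the nearby pyridyl, ketone and ester groups to reduce its electron density. It also expected quaternising that centre to cost energy.

B: Anything pulling the other way?

A: The forecaster judged that closing a five-membered ring would be favourable. It expected nearby polarised carbon-hydrogen bonds to stabilise the departing bromide, and it mistakenly thought the pyridyl and ester groups would spread the positive charge, though these groups are electron-withdrawing and are not conjugated with N1.

B: And the transition state it pictured?

A: The forecaster reasoned that costly charge separation in the gas phase would make the transition state late, with C9-Br5 heavily stretched. It expected N1-C9 to be fairly short. It thought the flanking groups and the weak nucleophile would keep that bond slightly longer than in open cases.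

B: Now the calculation. What is the barrier?

A: Behind both geometries and energies stands a neural network potential, OrbMol v2. The scale is gas-phase electronic energy, from the minimum on the reactant side. For this ring closure the computation shows a 29.5 kcal/mol barrier. The blind forecast of 27.0 kcal/mol for the barrier was 2.5 kcal/mol too low. The path began from one initial conformer.

B: And the product side?

A: Here the calculation shows a reaction energy of 10.8 kcal/mol, between the path's two minima, with the products together as an ion pair.

B: Now the two bonds.

A: GFN2-xTB gave the bond orders, of Wiberg's kind. The optimised structure shows an N1-C9 bond order of 0.35 at the saddle point and a C9-Br5 bond order of 0.51.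

B: What about the lengths of C9-Br5?

A: The reactant gives a C9-Br5 length of 1.95 Å at the path's start. Next comes a C9-Br5 distance of 2.57 Å at the saddle point. The forecast of 2.55 Å for C9-Br5 turned out 0.02 Å too short.

B: And N1-C9?

A: The product gives N1-C9 measuring 1.53 Å at the product end. Next comes an N1-C9 distance of 2.01 Å at the saddle point. The guess of 2.05 Å for N1-C9 was 0.04 Å too long. The potential approximates ωB97M-V/def2-TZVPD. The uphill reaction energy belongs to the gas phase. A polar solvent stabilises the ammonium and bromide ions, and there such a ring closure runs downhill.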